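`F[C:2]([CH:3]=[CH2:7])=[CH2:5].c1csc([CH:1]=[O:8])c1>>F[C:2]1=[CH:3][CH2:7][C@H:1](c2cccs2)[O:8][CH2:5]1`

`C[C:2]([CH:3]=[CH2:7])=[CH2:5].c1csc([CH:1]=[O:8])c1>>C[C:2]1=[CH:3][CH2:7][C@H:1](c2cccs2)[O:8][CH2:5]1`

Taken from left to right as drawn, the one reaction is a hetero-Diels-Alder reaction of a diene with a heterodienophile and so is the other.

In both reactions the left-hand side holds the same aldehyde, a thiophene ring carrying C1, which is double-bonded to O8, and a diene, the four-carbon chain C5, C2, C3, C7 with its double bonds at C2-C5 and C7-C3. The right-hand side of each reaction is one molecule: a six-membered ring of C1, O8, C5, C2, C3 and C7, with the thiophene ring on C1. Two bonds are new on the right-hand side: C7-C1 forms and C5-O8 forms, and these two close the ring. Three double bonds are gone: C1-O8, C2-C5 and C7-C3 each drops to a single bond. C3-C2 rises to a double bond. The one group that is changed stands on C2: the fluoro member has a fluoro group there, the methyl member a methyl group. On both sides of each reaction the group is attached directly to C2, an atom whose bonds change. C5, an end of the new bond to O8, is the neighbour of C2, and C3 separates C2 from C7, an end of the new bond to C1.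

Either member's reaction energy is a difference between the separate, relaxed molecules of the two sides: right-hand side less left-hand side; in the solvent model no structure is relaxed again: reactants and products stand as optimised in the gas phase; only the medium changes; the reaction energies stay electronic and at B3LYP-D3(BJ)/def2-SVP; which member has the lower, that is the more negative, reaction energy is said only for differences above 1.0 kcal/mol.

In the gas phase the reaction energy of the fluoro member is -19.2 kcal/mol and that of the methyl member -22.0 kcal/mol; the difference comes to 2.8 kcal/mol, and the lower value belongs to the methyl member.

For the reaction energy in a conductor-like polarizable continuum model of toluene the calculation returns -17.9 kcal/mol for the fluoro member and -20.7 kcal/mol for the methyl member: a difference of 2.8 kcal/mol, and the methyl member lies lower.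

The difference, the methyl member's reaction energy less the fluoro member's, is itself a reaction energy: that of a formal exchange, the methyl member's reaction run forwards and the fluoro member's run backwards.

Putting the conductor-like model of toluene in place of the gas phase shifts the fluoro member's reaction energy by +1.3 kcal/mol and the methyl member's by +1.3 kcal/mol; the difference is -2.8 kcal/mol both times: unchanged to the tenth.

The count for this class covers 479 pairs built from 470 reactions: the median shift of a reaction energy is 1.1 kcal/mol in size, the median change of a difference 0.3 kcal/mol; eight in ten differences change by 0.7 kcal/mol or less; for the 337 pairs that can be ranked in the gas phase, the ranking in the conductor-like model of toluene is the same in 324, reversed in none and too close to call in 13; this pair was itself counted.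

For one more pair from the class, take the difference in the conductor-like model of toluene to be its value in the gas phase: within 0.7 kcal/mol of that value eight times out of ten; of the 337 ranked pairs the ranking survives in 324; the 0.3 kcal/mol of a difference compares with 1.1 kcal/mol for a reaction energy on its own: at least double; the accuracy of the continuum model is not what these counts test.

The rule holds exactly here: the difference is the same to the tenth at both settings; the ranking is the same both times: the methyl member lies lower in the gas phase and in the conductor-like model of toluene.

How often such an estimate holds was counted on some computed cases of the class; for further cases it may hold less often.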